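The reacting atoms in `C1CC(CCC1)Oc1snc2c1[n:3]cc(-c1ccc(c(c1)OC)OC)c2.C[CH2:8][Br:6]>>C1C(Oc2snc3cc(c[n+:3]([CH2:8]C)c32)-c2cc(OC)c(cc2)OC)CCCC1.[Br-:6]` are N3 of the substrate and C8 and Br6 of the bromoethane. N3 belongs to a six-membered ring, where it is bonded on one side to a ring carbon bearing hydrogen and on the other to a ring-fusion carbon. That fusion carbon is shared with a five-membered ring of sulfur, nitrogen and three carbons, and its neighbour in that ring carries the cyclohexyloxy group. The dimethoxyphenyl group stands on the ring carbon next to the hydrogen-bearing carbon. C8 carries a methyl group and Br6. In the product N3 carries the ethyl group and a formal positive charge, and Br6 stands alone as bromide. Two bonds change: N3-C8 forms and C8-Br6 breaks. In kind, the step is an SN2 attack on an alkyl halide by a pyridine-type nitrogen. How high is the barrier at the saddle point between these two sides? What does the figure become when the kind of energy changes, and when the count begins elsewhere? The source of the energies and coordinates is a neural network potential, OrbMol v2. Values are gas-phase electronic energy, measured from the separate molecules, save where noted. The step carries a 24.7 kcal/mol barrier in electronic energy above the separate molecules. The next kind of energy on hand is free energy, here with low modes after Grimme. In that treatment the entropy of each vibration lies between that of a harmonic oscillator and that of a free rotor, the softer vibrations standing closer to the rotor, while zero-point energy and enthalpy remain harmonic. Free energy (1 atm, 298 K, low modes after Grimme) instead of electronic energy raises the barrier measured from the separated molecules by 13.8 kcal/mol. The step then carries a 38.5 kcal/mol barrier in free energy above the separated molecules. From where is the barrier counted? The same saddle point also carries a 31.2 kcal/mol barrier in electronic energy above the two partners' complex. The electronic barrier is 6.5 kcal/mol higher from the partners' complex than from the separate molecules. Its counterpart is a 32.6 kcal/mol barrier in free energy above the partners' complex. The path was followed from one starting conformer. The potential imitates ωB97M-V with def2-TZVPD.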